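`c1ccc([C:5]#[N+:8][S-:6])cc1.CC/[CH:9]=[CH:2]\C`

What number is the barrier of this step, and how does that number depend on the kind of energy quoted? C5 bears a phenyl ring and is bonded to N8, and N8 is bonded to the terminal S6. N8 carries a formal positive charge and S6 a formal negative one. On the other partner, C9 bears an ethyl group and C2 a methyl group, and these two carbons share a double bond. The step as drawn is `c1ccc([C:5]#[N+:8][S-:6])cc1.CC/[CH:9]=[CH:2]\C>>CC[C@H:9]1[C:5](c2ccccc2)=[N:8][S:6][C@H:2]1C`. C5-C9 forms as a new bond, S6-C2 forms as a new bond, C5-N8 drops from a triple to a double bond, and C9-C2 drops to a single bond. The product holds a five-membered ring. The step drawn here, read from left to right, is a 1,3-dipolar cycloaddition of a nitrile sulfide to an alkene.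

The forecaster reasoned that the weak sulfur-nitrogen bond and the high energy of the dipole should lower the barrier. The forecaster thought that the two alkyl groups on the alkene should raise it above that of a bare terminal alkene. The forecaster argued that trading two pi bonds for two sigma bonds should make the step strongly downhill. The forecaster assumed that bare electronic energies should make the barrier look lower and the reaction more downhill than free energies would.

What follows is electronic energy at ωB97M-V/def2-TZVP on geometries from B3LYP-D3(BJ)/def2-SVP in the gas phase, with each barrier counted from the separated molecules, wherever nothing else is named. The calculation gives an 11.2 kcal/mol barrier in electronic energy above the separated molecules at ωB97M-V/def2-TZVP//B3LYP-D3(BJ)/def2-SVP in the gas phase. The blind forecast of 13.0 kcal/mol for the barrier in electronic energy above the separated molecules at ωB97M-V/def2-TZVP//B3LYP-D3(BJ)/def2-SVP in the gas phase turned out 1.8 kcal/mol too high, which counts as a hit.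

Zero-point energy is the next term to enter, and the saddle point then stands at a 12.1 kcal/mol barrier in electronic energy with zero-point energy above the separated molecules at ωB97M-V/def2-TZVP//B3LYP-D3(BJ)/def2-SVP in the gas phase. Enthalpy comes next, with an 11.7 kcal/mol barrier in enthalpy above the separated molecules at ωB97M-V/def2-TZVP//B3LYP-D3(BJ)/def2-SVP in the gas phase. Going from electronic energy to enthalpy at B3LYP-D3(BJ)/def2-SVP in the gas phase moves the barrier, counted from the separated molecules, by 0.5 kcal/mol: the two values count as about the same. Free energy follows, and the harmonic treatment yields a 24.9 kcal/mol barrier in free energy (harmonic, 1 atm) above the separated molecules at ωB97M-V/def2-TZVP//B3LYP-D3(BJ)/def2-SVP in the gas phase. Going from electronic energy to free energy (harmonic, 1 atm) at B3LYP-D3(BJ)/def2-SVP in the gas phase raises the barrier, counted from the separated molecules, by 13.7 kcal/mol.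

The treatment of low modes after Grimme gives each vibration an entropy between that of a harmonic oscillator and that of a free rotor, the closer to the rotor the softer the vibration, while zero-point energy and enthalpy stay harmonic. With that treatment the saddle point comes to a 25.4 kcal/mol barrier in free energy (low modes after Grimme, 1 atm) above the separated molecules at ωB97M-V/def2-TZVP//B3LYP-D3(BJ)/def2-SVP in the gas phase. The standard state is the remaining choice, and the molar one brings a 23.0 kcal/mol barrier in free energy (harmonic, 1 M) above the separated molecules at ωB97M-V/def2-TZVP//B3LYP-D3(BJ)/def2-SVP in the gas phase. The low-mode treatment on that standard state comes to a 23.6 kcal/mol barrier in free energy (low modes after Grimme, 1 M) above the separated molecules at ωB97M-V/def2-TZVP//B3LYP-D3(BJ)/def2-SVP in the gas phase.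

What remains is where the step leads. The path ends at a reaction energy that comes to -44.1 kcal/mol in electronic energy between the minima at the two ends of the path at ωB97M-V/def2-TZVP//B3LYP-D3(BJ)/def2-SVP in the gas phase. The same minima show a reaction energy that comes to -34.5 kcal/mol in electronic energy between the minima at the two ends of the path at B3LYP-D3(BJ)/def2-SVP in the gas phase. The two sides as separate molecules show a reaction energy that comes to -50.7 kcal/mol in electronic energy between the separate, relaxed molecules of the two sides at ωB97M-V/def2-TZVP//B3LYP-D3(BJ)/def2-SVP in the gas phase. The blind forecast of -46.0 kcal/mol for the reaction energy in electronic energy between the separate, relaxed molecules of the two sides at ωB97M-V/def2-TZVP//B3LYP-D3(BJ)/def2-SVP in the gas phase turned out 4.7 kcal/mol too high.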